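I start with what is drawn. One partner is `[CH:6]#[N+:8][NH-:3]`. C6 carries a hydrogen. N3 carries a hydrogen and the formal negative charge. N8 sits between them with the formal positive charge. The other partner is `Cc1ccc([C:4]#[C:5]C)cc1`. C4 carries the aryl ring, a benzene ring with a methyl group para to the alkyne. C5 carries a plain methyl group. I now have a three-atom partner with two distinct ends and an alkyne with two distinct ends.

I count the ways the ends can pair. There are two. Path 2 is `[CH:6]#[N+:8][NH-:3].Cc1ccc([C:4]#[C:5]C)cc1>>Cc1ccc(-[c:4]2[cH:6][n:8][nH:3][c:5]2C)cc1`. There C6-C4 forms and N3-C5 forms. Path 1 is `[CH:6]#[N+:8][NH-:3].Cc1ccc([C:4]#[C:5]C)cc1>>Cc1ccc(-[c:4]2[nH:3][n:8][cH:6][c:5]2C)cc1`. There C6-C5 forms and N3-C4 forms. Both pairings close a ring of five atoms: C6, N8, N3 and the two alkyne carbons. I check the products next. In the product of path 1, C4 with its aryl ring is bonded to N3. In the product of path 2, C5 with its methyl group is bonded to N3. N3 keeps its hydrogen in both, and C6 keeps its own. C4-C5 and C6-N8 are triple bonds in the partners as drawn and ring bonds in the products.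

What would one expect from the structures alone? The forecaster reasoned that the carbon end would be the nucleophilic end of the three-atom partner. The forecaster judged that the choice of alkyne carbon for C6 would be the decisive question. The forecaster thought that the aryl ring would leave C5 with the larger accepting lobe. It reasoned that charge or radical character developing at C4 would spread into the ring. The forecaster argued that the aryl ring in path 1 would stand beside the nitrogen end, with that hydrogen out of the way. The forecaster expected that the small methyl group would sit beside the C6 hydrogen in path 1. In path 2 the aryl ring would press on the carbon end at the forming carbon-carbon bond. The forecaster expected that path 1 would have the lower barrier.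

Now the energies. The level is ωB97M-V/def2-TZVP//B3LYP-D3(BJ)/def2-SVP in the gas phase, the energies are given in electronic energy and a barrier is counted from the complex of the two partners, unless something else is named. The blind forecast that path 1 would have the lower barrier does not hold: the barrier in electronic energy above the complex of the two partners at ωB97M-V/def2-TZVP//B3LYP-D3(BJ)/def2-SVP in the gas phase on path 1, 15.9 kcal/mol, and that on path 2, 16.1 kcal/mol, are about the same.

I still want to see the saddle points themselves. Each has its reacting atoms in a ring of five atoms. I need a yardstick for them. Bond orders are Wiberg bond orders in the IAO basis, at B3LYP-D3(BJ)/def2-SVP. I take path 1 now. How far has each new bond come there? C6-C5 has made 18% of its change in bond order at the transition state of path 1, and N3-C4 has made 14% of its change in bond order. C6-C5 and N3-C4 are about equally far along at the transition state of path 1. Next I take path 2. C6-C4 has made 18% of its change in bond order at the transition state of path 2, and N3-C5 has made 15% of its change in bond order. C6-C4 and N3-C5 are about equally far along at the transition state of path 2. Where do the two saddle points stand along their paths? The transition state is early in both paths. I set the two side by side. The two paths are about the same in the mean share of their change in bond order that the two forming bonds have made and the synchronicity, all at the transition state.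

Back to the barriers, for the gap itself. In the calculation, the barrier in electronic energy above the complex of the two partners at ωB97M-V/def2-TZVP//B3LYP-D3(BJ)/def2-SVP in the gas phase of path 2 and that of path 1 lie 0.2 kcal/mol apart, which counts as about the same. I commit to one plain statement on the rivalry. Path 1 and path 2 lie too close to name a winner. The other end of each path comes next. The reaction energy in electronic energy between the minima at the two ends of the path at ωB97M-V/def2-TZVP//B3LYP-D3(BJ)/def2-SVP in the gas phase on path 1, -103.7 kcal/mol, and that on path 2, -103.9 kcal/mol, are about the same. One check remains, on the method used for the geometries. The calculation there shows a 14.9 kcal/mol barrier in electronic energy above the complex of the two partners at B3LYP-D3(BJ)/def2-SVP in the gas phase on path 1. Beside it stands a 15.3 kcal/mol barrier in electronic energy above the complex of the two partners at B3LYP-D3(BJ)/def2-SVP in the gas phase on path 2.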